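`[CH2:9]=[NH+:1][CH2-:3].C/[CH:8]=[CH:4]/C1CCCC1`

The bonds we have to make are C9-C8 and C3-C4, and there is no bond to break outright, in this change on our board: `[CH2:9]=[NH+:1][CH2-:3].C/[CH:8]=[CH:4]/C1CCCC1>>C[C@@H:8]1[CH2:9][NH:1][CH2:3][C@H:4]1C1CCCC1`.

The step drawn here, read from left to right, is a 1,3-dipolar cycloaddition of an azomethine ylide to an alkene.

Let us read the left side slowly. In `[CH2:9]=[NH+:1][CH2-:3]` N1 stands between two carbons: C9 is joined to it by a double bond and C3 by a single bond. N1 carries the formal positive charge and C3 the formal negative charge. In `C/[CH:8]=[CH:4]/C1CCCC1` C8 and C4 are joined by a double bond; C8 bears a methyl group and C4 bears a cyclopentyl ring.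

Now the right side, `C[C@@H:8]1[CH2:9][NH:1][CH2:3][C@H:4]1C1CCCC1`. C9-N1 drops to a single bond, and C8-C4 drops to a single bond. C9 is bonded to C8 and C3 is bonded to C4, so a ring of five atoms closes: N1, C9, C8, C4, C3. The formal charges on N1 and C3 are gone. C9 and C3 are methylene groups on either side of N1, the methyl group is still on C8, and the cyclopentyl ring is still on C4. Both C8 and C4 are stereocentres as drawn. Each of them carries one hydrogen on both sides of the arrow, and no hydrogen moves anywhere in this step.

What we want from the calculation is the path through these changes, from the reactant end to the product end. We need our conventions on the board. The setting, unless another is named: electronic energy, B3LYP-D3(BJ)/def2-SVP, the gas phase, with a barrier measured from the complex of the two partners. By bond order is meant the Wiberg bond order in the IAO basis.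

We keep our eyes on the pairs C9-C8 and C3-C4 as we walk along from the reactant end: the point at 26% of the stretch of the path in which the bonds change has an electronic energy at B3LYP-D3(BJ)/def2-SVP in the gas phase of 4.7 kcal/mol above the complex of the two partners, with 2.60 Å for C9-C8 (bond order 0.16), 2.66 Å for C3-C4 (0.15).

Where does the transition state lie? The transition state lies at 37% of the stretch of the path in which the bonds change.

How high does that saddle point stand? The calculation gives a barrier that comes to 5.3 kcal/mol above the complex of the two partners, in electronic energy at B3LYP-D3(BJ)/def2-SVP in the gas phase. Beside it we write a barrier that comes to 6.8 kcal/mol above the complex of the two partners, in electronic energy at ωB97M-V/def2-TZVP//B3LYP-D3(BJ)/def2-SVP in the gas phase.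

Does this transition state count as early or late? Early or late is judged here by the bond orders: on average the two forming bonds have come 24% of their way at the transition state (early under 40%, late over 60%), which makes it early; the place on the way, in per cent of the stretch, is a second measure.

In this calculation, the path has a single stage.

We turn again to C9-C8 and C3-C4: the point at 98% of the stretch of the path in which the bonds change has an electronic energy at B3LYP-D3(BJ)/def2-SVP in the gas phase of 45.5 kcal/mol below the complex of the two partners, with 1.65 Å for C9-C8 (bond order 0.94), 1.79 Å for C3-C4 (0.90).

The path goes on beyond the point at 98% of that stretch: the energy there is still 14.4 kcal/mol above the minimum at the product end of the path. The step has a -59.9 kcal/mol reaction energy between the minima at the two ends of the path, in electronic energy at B3LYP-D3(BJ)/def2-SVP in the gas phase.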